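`C#[C:5][C@H:2](N)[C@@H:7](N)[C:9](=O)O`

Let us draw the ring on the board: C2, C5, C9 and C7, four atoms, and every bond that changes lies in it. The whole reaction is `C#[C:5][C@H:2](N)[C@@H:7](N)[C:9](=O)O>>N/[CH:2]=[CH:7]/N.C#[C:5][C:9](=O)O`. In the reactant `C#[C:5][C@H:2](N)[C@@H:7](N)[C:9](=O)O` the backbone runs from the alkyne carbon C5 to C2, from C2 to C7, and from C7 to the carboxyl carbon C9. Each of C2 and C7 carries an amino group and a hydrogen. C5 and C9 are the two ends of this chain of four carbons and are not bonded to each other.

Now we read off the products. In `C#[C:5][C:9](=O)O` the ethynyl group sits directly on the carboxyl carbon, so C9-C5 forms. In `N/[CH:2]=[CH:7]/N` the two amine-bearing carbons stay joined and are drawn with a double bond between them. To get there, C2-C5 breaks and C7-C9 breaks, and C7-C2 rises to a double bond. One bond made, two cut, one raised in order, all around a square.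

What do we want to know? Where do the atoms stand, and what is the energy, at the start of the stretch in which the bonds change? How high is the top, and where on that stretch does it lie? Do the two breaking bonds change at once, or one after the other? And where do the atoms stand at the far end?

Two conventions go up in the corner of the board. For the bonds, by bond order is meant the Wiberg bond order in the IAO basis, by charge the IAO charge. For the energies, energies are given in electronic energy at B3LYP-D3(BJ)/def2-SVP in the gas phase, unless something else is named, and a barrier is counted from the minimum at the reactant end of the path.

We start at the reactant end and look at the three bonds around C5 and C9, the two that are still drawn and the gap across the ring: 2% into the stretch of the path in which the bonds change, the electronic energy at B3LYP-D3(BJ)/def2-SVP in the gas phase stands at 21.8 kcal/mol above the minimum at the reactant end of the path; C9-C5 is 2.41 Å long (bond order 0.04), C7-C9 is 1.53 Å long (0.91), C2-C5 is 1.69 Å long (0.89).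

Next we look for the top of the path. The saddle point has the four reacting atoms in their ring, and the transition state lies at 44% of the stretch of the path in which the bonds change. For its height the calculation finds a barrier in electronic energy above the minimum at the reactant end of the path at B3LYP-D3(BJ)/def2-SVP in the gas phase that comes to 67.8 kcal/mol. Beside it, on the same geometry, stands a barrier in electronic energy above the minimum at the reactant end of the path at ωB97M-V/def2-TZVP//B3LYP-D3(BJ)/def2-SVP in the gas phase that comes to 69.2 kcal/mol.

Now the question of sequence, for the two bonds that are cut. C5 leaves C2, and C9 leaves C7. As to these two, along the path C7-C9 lags behind C2-C5. For the overall form of the profile, the path runs in two stages through a single transition state, with no minimum between them.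

What remains is the product end. There we look at the bond that holds the ethynyl group on the carboxyl carbon, and at the two distances from that fragment back to the diamine carbons: 99% into the stretch of the path in which the bonds change, the electronic energy at B3LYP-D3(BJ)/def2-SVP in the gas phase stands at 38.7 kcal/mol above the minimum at the reactant end of the path; C9-C5 is 1.46 Å long (bond order 1.01), C7-C9 is 2.24 Å long (0.16), C2-C5 is 2.76 Å long (0.01).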